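A: Start with the ring as drawn. The reactant `C[N:7]1[C:8](=[O:9])[C:10](=[O:2])[CH:4]=[C:6]1c1ccc(Cl)cc1` has a five-membered ring. N7 carries a methyl group and is bonded to C8 and C6. C8 bears O9 and C10 bears O2, and these two carbonyl carbons are bonded to each other. C4 carries a hydrogen and is double-bonded to C6, which holds the chlorophenyl group.

B: And what happens to that ring?

A: The step drawn here, read from left to right, is a loss of carbon monoxide from a pyrrole-2,3-dione to an imidoylketene.

B: Which bonds are involved?

A: Two bonds break: N7-C8 and C8-C10. C8 leaves with O9 as carbon monoxide, and `C/[N:7]=[C:6](/[CH:4]=[C:10]=[O:2])c1ccc(Cl)cc1` remains. In that chain N7-C6 rises to a double bond, C10-C4 rises to a double bond, and C4-C6 drops to a single bond. The methyl group stays on N7, the chlorophenyl group stays on C6, and O2 stays on C10.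

B: What would one expect from the structures alone?

A: The forecaster reasoned that C8-C10 would be the weak bond, since it joins two adjacent carbonyl carbons. It expected N7-C8 to be stiffened by donation of the nitrogen lone pair into the carbonyl. It argued that the methyl group on N7 would keep that donation strong.

B: Which of the two would move ahead, then?

A: The forecaster expected C8-C10 to stretch ahead of N7-C8. It thought the fragment on C8 would stay anchored to nitrogen until the triple bond of carbon monoxide began to form. It reasoned that the lone pair would then be released to build the new double bond to C6.

B: Would that staggering give a second saddle?

A: The forecaster expected only one saddle. It thought the staggered bond breaking would still give a path in two stages. It expected that single saddle to lie midway along the path.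

B: And its height?

A: The forecaster thought conjugation with the aryl group and the ketene would hold the barrier down. It reasoned that disrupting an amide bond and a ring would keep the barrier from being small.

B: Let us walk the path from the reactant end. What are the ground rules for the numbers?

A: Energies are given in electronic energy at B3LYP-D3(BJ)/def2-SVP in the gas phase, unless something else is named, and a barrier is counted from the minimum at the reactant end of the path. Bond orders are Wiberg bond orders in the IAO basis.

B: Then keep to the two ring bonds on C8. What do N7-C8 and C8-C10 look like near the start of the stretch in which the bonds change?

A: 1% into the stretch of the path in which the bonds change, the electronic energy at B3LYP-D3(BJ)/def2-SVP in the gas phase stands at 8.1 kcal/mol above the minimum at the reactant end of the path; N7-C8 is 1.42 Å long (bond order 1.08), C8-C10 is 1.70 Å long (0.79).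

B: Do those two bonds change together or one after the other?

A: N7-C8 is half changed at 38% of the stretch of the path in which the bonds change; C8-C10 is half changed at 40% of that stretch. For the sequence, the blind forecast that C8-C10 would change before N7-C8 along the path stays open: the calculation does not settle it.

B: What about the shape of the whole path?

A: The forecast that the path would run in two stages does not hold: the path runs in one stage.

B: Where on the stretch does the transition state stand?

A: The transition state lies at 56% of the stretch of the path in which the bonds change. The blind forecast that the transition state would be central does not hold: judged by how far the bond changes have come, the transition state is late.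

B: How high is it?

A: The calculation finds a barrier in electronic energy above the minimum at the reactant end of the path at B3LYP-D3(BJ)/def2-SVP in the gas phase that comes to 45.3 kcal/mol. Beside it stands a barrier in electronic energy above the minimum at the reactant end of the path at ωB97M-V/def2-TZVP//B3LYP-D3(BJ)/def2-SVP in the gas phase that comes to 43.2 kcal/mol. On the height of the saddle, the blind forecast of 34.0 kcal/mol for the barrier in electronic energy above the minimum at the reactant end of the path at B3LYP-D3(BJ)/def2-SVP in the gas phase came out 11.3 kcal/mol too low.

B: Past the saddle, what do N7-C8 and C8-C10 look like at the far edge of the stretch?

A: 100% into the stretch of the path in which the bonds change, the electronic energy at B3LYP-D3(BJ)/def2-SVP in the gas phase stands at 41.3 kcal/mol above the minimum at the reactant end of the path; N7-C8 is 2.51 Å long (bond order 0.11), C8-C10 is 2.86 Å long (0.03). The point at 100% of that stretch is not the path's end: its energy stands 3.3 kcal/mol above the minimum at the product end of the path. The step carries a 38.0 kcal/mol reaction energy in electronic energy between the minima at the two ends of the path at B3LYP-D3(BJ)/def2-SVP in the gas phase. With the geometries unchanged, a better level, ωB97M-V/def2-TZVP, gives this step a reaction energy of +28.7 kcal/mol.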